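The forecaster thought that a ring carrying three nitrogens and an ester group would accept electrons from an alkene with sulfur on it. Before weighing that idea, what is actually on the page? The drawn reaction is `COC(=O)[c:1]1[n:3][cH:4][cH:11][n:7][n:8]1.CS[C:6](C)=[CH2:9]>>COC(=O)[C@@:1]12[N:3]=[CH:4][C@@H:11]([N:7]=[N:8]1)[CH2:9][C@@:6]2(C)SC`. As drawn, from left to right, this step is a Diels-Alder reaction of an azine with an alkene. Partner A is `COC(=O)[c:1]1[n:3][cH:4][cH:11][n:7][n:8]1`, which bears C1, N3, C4, N7, N8 and C11, and partner B is `[CH2:9]=[C:6](C)SC`, which bears C6 and C9. Two bonds form, C1-C6 and C11-C9. C1 bears the ester group, C6 bears a methyl group and the thiomethyl group, and C9 is the methylene end of the alkene.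

The forecaster reasoned that the sulfur lone pair would push density onto C9. C9 should then reach for C11 first and come close to it at the transition state. The forecaster expected C1-C6 to stay long, with two carbons that would each become quaternary. C6 should also be the electron-poor end of the alkene, which would delay that bond further. One bond partly made and the other barely begun would place the transition state early. The forecaster judged that disrupting the ring would cost energy, but that the match of the partners and the ester group would offset part of that cost.

What has to be known first is the geometry. How far apart do the carbons stand at the saddle point? The optimised structure has C1-C6 at 2.59 Å at the transition state. The forecast of 2.70 Å for C1-C6 came out 0.11 Å too long, which counts as a hit. The other new bond comes out with C11-C9 at 1.94 Å. The forecast of 2.05 Å for C11-C9 came out 0.11 Å too long, which counts as a hit.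

A distance means little without its end point, and the product end supplies C1-C6 at 1.60 Å at the product end of the path and C11-C9 at 1.55 Å. A length also needs a second scale. Bond orders are Wiberg bond orders in the IAO basis, at B3LYP-D3(BJ)/def2-SVP. What do the new bonds carry at the saddle point? The calculation assigns a bond order of 0.18 for C1-C6 at the transition state and a bond order of 0.53 for C11-C9.

And the bonds that are already there? The computed structure has a bond order of 1.38 for C6-C9, a bond order of 1.58 for N8-N7 and a bond order of 1.62 for N3-C4.

Where does that leave the saddle point along the path? C1-C6 stands at 20% of its change in bond order, and C11-C9 stands at 55% of its change in bond order. The two forming bonds have made 38% of their change in bond order on average. The blind forecast that the transition state would be early holds: the transition state is early. The path has a single stage.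

Only now do energies become the question. The level is ωB97M-V/def2-TZVP//B3LYP-D3(BJ)/def2-SVP in the gas phase and the energies are given in electronic energy, unless something else is named; a barrier is counted from the separated molecules. Which pair of frontier orbitals stands closer? The gap from the HOMO of partner A to the LUMO of partner B at B3LYP-D3(BJ)/def2-SVP, 7.2 eV, is larger than the gap from the HOMO of partner B to the LUMO of partner A at B3LYP-D3(BJ)/def2-SVP, 3.3 eV. What does it cost to bend each partner into shape? The electronic distortion energy of partner A at B3LYP-D3(BJ)/def2-SVP in the gas phase, 23.3 kcal/mol, is larger than that of partner B, 14.4 kcal/mol. Against that cost stands an electronic interaction energy of -27.2 kcal/mol between the two distorted partners at the transition state at B3LYP-D3(BJ)/def2-SVP in the gas phase. The 23.3 kcal/mol of electronic energy to distort partner A, the 14.4 kcal/mol of electronic energy to distort partner B and the electronic interaction energy of -27.2 kcal/mol between them add up to the barrier of 10.5 kcal/mol in electronic energy above the separated molecules at B3LYP-D3(BJ)/def2-SVP in the gas phase.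

What does the whole step deliver? The two ends of the path differ by a -16.4 kcal/mol reaction energy in electronic energy between the separate, relaxed molecules of the two sides at ωB97M-V/def2-TZVP//B3LYP-D3(BJ)/def2-SVP in the gas phase. A sceptic still has to ask how much of the barrier hangs on the method. With the saddle point and the minima on both sides kept as optimised at B3LYP-D3(BJ)/def2-SVP, the barrier in electronic energy above the separated molecules in the gas phase comes to 10.5 kcal/mol at B3LYP-D3(BJ)/def2-SVP, 14.6 kcal/mol at M06-2X/6-31G(d), 17.8 kcal/mol at ωB97X-D/6-311+G(d,p), 15.6 kcal/mol at ωB97X-D/def2-SVP and 19.2 kcal/mol at ωB97M-V/def2-TZVP. The blind forecast of 20.0 kcal/mol for the barrier in electronic energy above the separated molecules at ωB97M-V/def2-TZVP//B3LYP-D3(BJ)/def2-SVP in the gas phase came out 0.8 kcal/mol too high, which counts as a hit.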